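`Cc1ccc([N+:1]([CH-:8][C:5](C)=[CH2:6])=[CH2:7])cc1>>Cc1ccc([N:1]2[CH:8]=[C:5](C)[CH2:6][CH2:7]2)cc1`

`COc1ccc([N+:1]([CH-:8][C:5](C)=[CH2:6])=[CH2:7])cc1>>COc1ccc([N:1]2[CH:8]=[C:5](C)[CH2:6][CH2:7]2)cc1`

One class holds both reactions shown: taken from left to right as drawn, either one is a 1,5-electrocyclisation of a C-vinyl azomethine ylide.

What the two reactions share is the whole reacting chain. On the left-hand side of each stands an open-chain ylide with five chain atoms, C7, N1, C8, C5 and C6. N1 carries a formal positive charge and a double bond to the methylene carbon C7, C8 carries a formal negative charge, and C5 carries a methyl group and a double bond to the methylene carbon C6. On the right-hand side of each stands an uncharged five-membered ring with one nitrogen atom. The five chain atoms make up that ring: C7-C6 forms and closes it. C8-C5 rises to a double bond, N1-C7 drops to a single bond, and C5-C6 drops to a single bond. The formal charges on N1 and C8 are gone. The one group that is changed is the substituent on the aryl ring bonded to N1: a methyl group in the 4-methylphenyl member, a methoxy group in the 4-methoxyphenyl member. On each side of each reaction it sits on the ring carbon opposite the one bonded to N1, so the aryl ring lies between it and N1, and it stands neither on an atom whose bonds change nor next to one.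

Neither the kind of energy nor the medium changes: each number is an electronic reaction energy in the gas phase; for both members the reaction energy is taken between the reactant and the product, each at its lowest located minimum, right-hand side less left-hand side; the four numbers rest on the structures optimised at B3LYP-D3(BJ)/def2-SVP; which member has the lower, that is the more negative, reaction energy is said only for differences above 1.0 kcal/mol.

At B3LYP/def2-SVP the 4-methylphenyl member shows a reaction energy of -44.8 kcal/mol, the 4-methoxyphenyl member one of -43.3 kcal/mol: a difference of 1.5 kcal/mol, and the 4-methylphenyl member lies lower.

For the reaction energy at B3LYP-D3(BJ)/def2-SVP the calculation returns -44.6 kcal/mol for the 4-methylphenyl member and -43.1 kcal/mol for the 4-methoxyphenyl member; the difference comes to 1.5 kcal/mol, and the lower value belongs to the 4-methylphenyl member.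

Run the 4-methoxyphenyl member's reaction forwards and the 4-methylphenyl member's backwards, on paper: the energy of that exchange is the 4-methoxyphenyl member's reaction energy less the 4-methylphenyl member's.

The shifts from B3LYP/def2-SVP to B3LYP-D3(BJ)/def2-SVP are +0.2 kcal/mol (the 4-methylphenyl member) and +0.2 kcal/mol (the 4-methoxyphenyl member): the difference stays at +1.5 kcal/mol, the same to the tenth.

For this class the count runs over 122 pairs, which draw on 78 reactions: the median shift of a reaction energy is 0.6 kcal/mol in size, the median change of a difference 0.2 kcal/mol; eight in ten differences change by 0.7 kcal/mol or less; for the 107 pairs that can be ranked at B3LYP/def2-SVP, the ranking at B3LYP-D3(BJ)/def2-SVP is the same in 105, reversed in none and too close to call in 2; this pair is part of that count.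

On a further pair from this class, carry the difference at B3LYP/def2-SVP over unchanged; eight times out of ten the difference at B3LYP-D3(BJ)/def2-SVP lies within 0.7 kcal/mol of that; of the 107 ranked pairs the ranking survives in 105; the 0.2 kcal/mol of a difference compares with 0.6 kcal/mol for a reaction energy on its own: at least double; the accuracy of either level is not what these counts test.

The rule holds exactly here: the difference is the same to the tenth at both settings; the 4-methylphenyl member stays the lower member, at B3LYP/def2-SVP and at B3LYP-D3(BJ)/def2-SVP.

How often such an estimate holds was counted on some computed cases of the class; for further cases it may hold less often.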